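Groups at the reacting atoms, read straight off the drawing: `C[n:6]1[n:5][n:2][c:7](-c2ccc(-c3cccc(Cl)c3)cc2)[n:9]1>>C[N-:6][N+:9]#[C:7]c1ccc(-c2cccc(Cl)c2)cc1.[N:5]#[N:2]`. As drawn, from left to right, this step is a loss of dinitrogen from a 2,5-disubstituted tetrazole to a nitrile imine.

The reactant is a five-membered ring of four nitrogens and one carbon. Walking round it gives N6, N5, N2, C7, N9 and back to N6. Two ring atoms carry substituents: N6 has a methyl group and C7 has the aryl group. N5, N2 and N9 carry nothing beyond their ring neighbours. So C7 sits between N2 and N9, and N6 sits between N5 and N9, which puts N9 between the two substituted atoms. The aryl group on C7 is a biphenyl: the benzene ring bonded to C7 carries a second benzene ring para to C7, and that second ring has a chlorine meta to the link between the two rings. None of the biphenyl's atoms is labelled, and nothing in it changes across the arrow. The methyl group stays as drawn too.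

Two bonds break, and both are ring bonds. C7-N2 breaks at the carbon, and N6-N5 breaks at the nitrogen that holds the methyl group. Those two cuts free the neighbouring pair N5 and N2 from the ring as one unit, and N5-N2 ends as the triple bond of dinitrogen. The C7-N9 bond is drawn as a triple bond on the product side.

The other product is an open chain: methyl on N6, then N9, then C7, then the aryl group. N6 now bears a formal negative charge, N9 a formal positive charge, and C7 has N9 and the aryl group as its two neighbours.

Both barriers count from the reactant at its lowest located minimum, at B3LYP-D3(BJ)/def2-SVP in the gas phase, with geometries and harmonic frequencies of that level; in this class one molecule passes through the saddle point. Added here is the change in zero-point energy, the energy that a molecule's vibrations keep even at absolute zero. The barrier goes from 44.1 kcal/mol in electronic energy to 40.3 kcal/mol with zero-point energy: by -3.8 kcal/mol. In the 197 reactions counted for this class the median correction is -3.7 kcal/mol, four in five from -3.9 kcal/mol to -3.6 kcal/mol. Taking 3.7 kcal/mol off the electronic barrier of each of these reactions gave the one with zero-point energy to within 0.2 kcal/mol in at least four cases in five: the margin to keep. 44.1 kcal/mol less 3.7 kcal/mol leaves 40.4 kcal/mol; computed: 40.3 kcal/mol; the gap, 0.1 kcal/mol, lies inside the margin.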